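The problem as it is set: propyne, `C#CC`, and the iminol `[H]/N=C(/C)O` combine into a single product, `[H]/N=C(C)/C(C)=C\O`, in the step `C[C:5]#[CH:1].[H]/N=[C:6](/C)[OH:8]>>[H]/N=[C:6](C)/[C:5](C)=[CH:1]\[OH:8]`. How high is the barrier of this step, and what is its reaction energy? The convention for the answer: what follows is electronic energy at B3LYP-D3/TZVP in the gas phase wherever nothing else is named, with each barrier counted from the separate reactants, each as the data set optimised it on its own. The RGD1 data set reports no path followed from this saddle point at a DFT level; it assigned the saddle point to this reaction with a trained classifier; the energies, at B3LYP-D3/TZVP, are the set's own, and the bond orders and charges are ours, at B3LYP-D3(BJ)/def2-SVP on the set's geometries.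

Begin with the drawn structures. In the iminol, C6 carries the imine nitrogen, a methyl group and the hydroxyl oxygen O8. In the alkyne, C5 carries a methyl group and C1 carries a hydrogen. In the product C6 is bonded to C5, and O8 sits on C1 as an enol hydroxyl group. Between the two drawings C6-C5 forms, O8-C1 forms and C6-O8 breaks. The triple bond C5-C1 is drawn as a double bond in the product. The four reacting atoms C6, C5, C1 and O8 make up a ring of four atoms at the transition state. In plain words, the alkyne is inserted into the carbon-oxygen single bond of the iminol.

How high is the barrier of such an insertion? The forecaster reasoned that a thermal four-centre rearrangement of this kind is disfavoured by symmetry, so the barrier should be very high. It thought that the hydroxyl oxygen is a poor leaving group and that the imine nitrogen could lend no help to a four-membered array. It also argued that the stability of the conjugated product would come too late to help at the saddle point. For this step the calculation gives a 65.7 kcal/mol barrier in electronic energy at B3LYP-D3/TZVP in the gas phase (above the separate reactants, each as the data set optimised it on its own). On the height of the barrier: the blind forecast of 58.0 kcal/mol for the barrier in electronic energy at B3LYP-D3/TZVP in the gas phase (above the separate reactants, each as the data set optimised it on its own) came out 7.7 kcal/mol too low.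

Next comes the balance between the two sides. The calculation gives a reaction energy in electronic energy at B3LYP-D3/TZVP in the gas phase (between the molecules of the two sides, each as the data set optimised it on its own) that comes to -23.1 kcal/mol. For the way back it gives a reverse barrier in electronic energy at B3LYP-D3/TZVP in the gas phase (above the product as the data set optimised it on its own) that comes to 88.9 kcal/mol.

What does the four-membered ring look like at the saddle point? The forecaster expected the new carbon-carbon bond to be long and only partly formed. It reasoned that bond formation to an alkyne carbon would be slow to develop in a four-centre arrangement. It expected the carbon-oxygen bond of the iminol to be substantially stretched but not cleaved. The geometry shows lengths of 1.79 Å for C6-C5 and 1.93 Å for O8-C1 and 1.64 Å for C6-O8 at the transition state. On the new carbon-carbon bond: the forecast of 2.15 Å for C6-C5 came out 0.36 Å too long. On the breaking carbon-oxygen bond: the forecast of 1.95 Å for C6-O8 came out 0.31 Å too long.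

How far has each bond changed at that geometry? A word on the measure: bond orders are Wiberg bond orders in the IAO basis and charges are IAO charges, at B3LYP-D3(BJ)/def2-SVP on the data set's geometries. The two new bonds show a C6-C5 bond order of 0.55 at the transition state and an O8-C1 bond order of 0.39. The old bond of the iminol shows a C6-O8 bond order of 0.63, and the alkyne shows a C5-C1 bond order of 2.19. As shares of the whole change: C6-C5 stands at 51% of its change in bond order, and O8-C1 stands at 34% of its change in bond order. For the breaking bond, C6-O8 stands at 40% of its change in bond order. On the two new bonds: C6-C5 is further along than O8-C1 at the transition state. Over the ring as a whole, on average the three forming and breaking bonds stand at 42% of their change in bond order at the transition state, and the saddle point is central.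

Where does the charge sit in the ring? The calculation puts 0.34 e on C6 at the transition state and -0.53 e on O8. The two alkyne carbons carry -0.05 e on C1 and -0.04 e on C5.

Answer: a barrier of 65.7 kcal/mol in electronic energy at B3LYP-D3/TZVP in the gas phase (above the separate reactants, each as the data set optimised it on its own); a reaction energy of -23.1 kcal/mol in electronic energy at B3LYP-D3/TZVP in the gas phase (between the molecules of the two sides, each as the data set optimised it on its own).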